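A: The step as drawn is `FC(F)(F)[C@H:3]([C@H:4](F)[CH:6]=[CH2:9])[CH:2]=[CH2:7]>>FC(F)(F)/[CH:3]=[CH:2]/[CH2:7][CH2:9]/[CH:6]=[CH:4]\F`. C3 bears the trifluoromethyl group and one hydrogen; its neighbour C4 bears a fluorine and one hydrogen. Each of the two also bears a vinyl group: C2 and C7 on C3, C6 and C9 on C4. The carbon chain of the reactant runs C7, C2, C3, C4, C6, C9, with methylene ends at C7 and C9.

B: Name the bonds that change.

A: C9-C7 forms and C4-C3 breaks. C2-C7 drops to a single bond, C9-C6 drops to a single bond, C3-C2 rises to a double bond, and C6-C4 rises to a double bond. The step drawn here, read from left to right, is a Cope rearrangement.

B: Then the product chain has the two former methylene ends joined in its middle, with the trifluoromethyl group on C3 and the fluorine on C4 at its two ends. As drawn, the trifluoromethyl group and C7 stand trans across C3-C2, and the fluorine and C9 stand cis across C6-C4.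

A: In the calculation the reacting atoms form a ring of six atoms at the transition state, and that ring is a chair. Those six are C7, C2, C3, C4, C6 and C9. Two conventions for all that comes next. Unless something else is named, an energy here is an electronic energy at B3LYP-D3(BJ)/def2-SVP in the gas phase and a barrier is counted from the minimum at the reactant end of the path. By bond order is meant the Wiberg bond order in the IAO basis.

B: What do C9-C7 and C4-C3 show at a point on the climb?

A: For those two bonds, 27% of the way along the stretch of the path in which the bonds change, the electronic energy at B3LYP-D3(BJ)/def2-SVP in the gas phase lies 22.3 kcal/mol above the minimum at the reactant end of the path; C9-C7 measures 2.37 Å (bond order 0.15), C4-C3 measures 1.80 Å (0.77).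

B: Where does the transition state lie?

A: The transition state comes at 52% of the stretch of the path in which the bonds change.

B: And how far have the forming and breaking bonds changed there?

A: At the transition state the two forming and breaking bonds stand, on average, at 49% of their change in bond order; under 40% counts as early and over 60% as late, so it is central; the per cent of the stretch measures something else, the place on the way. Along the path the bonds change in one stage.

B: How high is that saddle point?

A: The calculation finds a barrier of 31.4 kcal/mol above the minimum at the reactant end of the path, in electronic energy at B3LYP-D3(BJ)/def2-SVP in the gas phase. Beside it stands a barrier of 37.8 kcal/mol above the minimum at the reactant end of the path, in electronic energy at ωB97M-V/def2-TZVP//B3LYP-D3(BJ)/def2-SVP in the gas phase.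

B: And C9-C7 and C4-C3 beyond the saddle point?

A: For those bonds, 77% of the way along the stretch of the path in which the bonds change, the electronic energy at B3LYP-D3(BJ)/def2-SVP in the gas phase lies 21.9 kcal/mol above the minimum at the reactant end of the path; C9-C7 measures 1.84 Å (bond order 0.78), C4-C3 measures 2.32 Å (0.16). At 77% of that stretch the path is not yet at its end: the energy there lies 23.9 kcal/mol above the minimum at the product end of the path. The step has a -2.0 kcal/mol reaction energy between the minima at the two ends of the path, in electronic energy at B3LYP-D3(BJ)/def2-SVP in the gas phase.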